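`CC(C)(C)[C@@H:8]1[CH2:7][C:2](=O)[O:1]1>>CC(C)(C)[CH:8]=[CH2:7].O=[C:2]=[O:1]`

`O=[C:2]1[CH2:7][C@H:8](c2ccncc2)[O:1]1>>O=[C:2]=[O:1].c1cc([CH:8]=[CH2:7])ccn1`

Each of the two reactions drawn here, read from left to right, is a loss of carbon dioxide from a beta-lactone ([2+2] cycloreversion to an alkene).

Both the tert-butyl member and the 4-pyridyl member start from the same core, a four-membered lactone ring built from three carbons and one oxygen. Around that ring, O1 is bonded to the carbonyl carbon C2, C2 to the methylene carbon C7, C7 to the methine carbon C8, and C8 back to O1. In both reactions C7-C2 breaks and C8-O1 breaks. No bond forms between atoms that were unbonded in the reactant. C7-C8 rises to a double bond, and O1-C2 rises to a double bond. The ring thus comes apart into two molecules. Carbon dioxide, holding C2, O1 and the carbonyl oxygen, is one product in both reactions. The other is an alkene with C7 as its methylene end and C8 as its substituted end. The one group that is changed sits directly on C8, an atom that loses its bond to O1, and it stays on C8 in the alkene. In the tert-butyl member it is a tert-butyl group, a quaternary carbon bearing three methyl groups. In the 4-pyridyl member it is a 4-pyridyl group, a pyridine ring bonded to C8 through the carbon opposite its nitrogen.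

Both levels use one set of geometries, optimised at B3LYP-D3(BJ)/def2-SVP; a barrier means, for both members, the height above the reactant at its lowest located minimum; gaps of 1.0 kcal/mol or less are left uncalled; the barriers are given in electronic energy, in the gas phase. The barriers at B3LYP/def2-SVP are 37.0 kcal/mol for the tert-butyl member and 35.9 kcal/mol for the 4-pyridyl member; the 4-pyridyl member's is the lower by 1.1 kcal/mol. At B3LYP-D3(BJ)/def2-SVP the barrier is 36.3 kcal/mol for the tert-butyl member and 35.2 kcal/mol for the 4-pyridyl member: the 4-pyridyl member has the lower barrier, by 1.1 kcal/mol. Going from B3LYP/def2-SVP to B3LYP-D3(BJ)/def2-SVP, the barrier of the tert-butyl member moves by -0.7 kcal/mol, that of the 4-pyridyl member by -0.7 kcal/mol: taken as the 4-pyridyl member's barrier less the tert-butyl member's, the gap is -1.1 kcal/mol before the change and after, the same to the tenth. With 196 pairs of 106 reactions of this class counted, the sizes of the moves have these medians: 0.7 kcal/mol for a barrier, 0.2 kcal/mol for a gap; for eight of ten gaps the move is 0.4 kcal/mol or less; where the gap is called at B3LYP/def2-SVP, in 147 pairs, the order holds at B3LYP-D3(BJ)/def2-SVP in 144, turns in none and is too close to call in 3; this pair is one of those counted. Where a further pair of the class comes in, the estimate of the gap at B3LYP-D3(BJ)/def2-SVP is the gap at B3LYP/def2-SVP, to within 0.4 kcal/mol in eight cases of ten; a single barrier is another matter: its median move, 0.7 kcal/mol, is at least twice the gap's, 0.2 kcal/mol; these numbers are on the change of level alone, not on how true either level is. The gap of this pair moves by 0.0 kcal/mol, which lies within the 0.4 kcal/mol that covers eight cases of ten; the 4-pyridyl member has the lower barrier at B3LYP/def2-SVP and at B3LYP-D3(BJ)/def2-SVP alike: the order holds.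

How often such an estimate holds was counted on some computed cases of the class; for further cases it may hold less often.

On the same geometries the more reliable ωB97M-V/def2-TZVP gives barriers of 40.8 kcal/mol for the tert-butyl member and 42.0 kcal/mol for the 4-pyridyl member. By those values the tert-butyl member has the lower barrier, the reverse of the order found above.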